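A furan ring sits on one reacting carbon, an ester group built into a ring lies next to that carbon, and a carbon-carbon double bond lies next to it on the other side. The step as drawn is `O=[C:8]1[O:2][CH2:5][CH:9]=[CH:6][C@H:7]1c1ccco1>>O=[C:8]=[O:2].c1coc(/[CH:7]=[CH:6]/[CH:9]=[CH2:5])c1`. As drawn, from left to right, this step is a retro-hetero-Diels-Alder loss of carbon dioxide from a 3,6-dihydro-2-pyranone to a diene.

The starting material is a six-membered ring of five carbons and one oxygen. Going round from the carbonyl carbon, the ring runs C8, O2, C5, C9, C6, C7 and back to C8. C8 carries the carbonyl oxygen outside the ring and is bonded to the ring oxygen O2; these atoms are the ester group. O2 is bonded to C5, a methylene carbon with two hydrogens. C5 is bonded to C9, and C9 and C6 share the ring's carbon-carbon double bond, each bearing one hydrogen. C7 is a stereocentre: it holds one hydrogen and the furan ring, attached through the carbon next to the furan oxygen, and it is bonded to C6 and C8.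

Two ring bonds break: C7-C8, between the stereocentre and the carbonyl carbon, and C5-O2, between the methylene carbon and the ring oxygen. These two bonds flank O2-C8, and C8 leaves with both its oxygens as carbon dioxide, in which O2-C8 rises to a double bond. The four carbons left behind form an open chain. In it, C7-C6 rises to a double bond, drawn trans, C9-C5 rises to a double bond, and C6-C9 drops to a single bond. C7 now bears the furan ring and one hydrogen, its stereocentre gone, and C5 ends the diene as a methylene carbon.

Geometries from B3LYP-D3(BJ)/def2-SVP; on them electronic energies in the gas phase, barriers from the reactant at its lowest located minimum. This step's barrier reads 43.3 kcal/mol at M06-2X/def2-TZVP and 42.9 kcal/mol at ωB97M-V/def2-TZVP, a move by -0.4 kcal/mol. The 476 steps of its class computed alike show -1.4 kcal/mol in the median for that change, eight of ten between -1.8 kcal/mol and -0.9 kcal/mol: this step lies over the upper end of that span. A next step of this class computed alike: its barrier at M06-2X/def2-TZVP plus the class's median, give or take 0.5 kcal/mol, is what to expect at ωB97M-V/def2-TZVP: it held in eight of ten or more of these steps. Held against this step: the sum, 41.9 kcal/mol, lies 1.0 kcal/mol from the barrier at ωB97M-V/def2-TZVP, 42.9 kcal/mol: outside the allowance.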